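`COC(=O)[C:9]1=[CH:5][CH:1]=[CH:7][CH2:3][S:2]1>>COC(=O)[C:9](/[CH:5]=[CH:1]\[CH:7]=[CH2:3])=[S:2]`

`C[Si](C)(C)C[C:9]1=[CH:5][CH:1]=[CH:7][CH2:3][S:2]1>>C[Si](C)(C)C[C:9](/[CH:5]=[CH:1]\[CH:7]=[CH2:3])=[S:2]`

The two reactions shown share their class: either one, taken from left to right as drawn, is a six-electron ring opening of a 2H-thiopyran, in which the bond from sulfur to the saturated ring carbon breaks, to an open-chain thiocarbonyl compound with a cis middle double bond.

The single change between the two structures is one group: a methoxycarbonyl group in the methoxycarbonyl member, a (trimethylsilyl)methyl group in the (trimethylsilyl)methyl member. On the left-hand side of each reaction stands a six-membered ring of S2, C3, C7, C1, C5 and C9, with C3 as its methylene carbon and with double bonds at C5-C9 and C7-C1. On the right-hand side stands an open chain, with the thiocarbonyl carbon C9 at one end and the terminal methylene carbon C3 at the other. In both reactions S2-C3 breaks, and the ring is gone. S2-C9 rises to a double bond, C1-C5 rises to a double bond and C3-C7 rises to a double bond, while C5-C9 drops to a single bond and C7-C1 drops to a single bond. The changed group sits on C9 on each side, and C9 is an atom whose bonds change. In the methoxycarbonyl member C9 is bonded to the carbonyl carbon of the group, in the (trimethylsilyl)methyl member to its methylene carbon, and the silicon atom stands one bond beyond that methylene carbon.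

For both members the reaction energy is taken between the reactant and the product, each at its lowest located minimum, right-hand side less left-hand side; a difference of 1.0 kcal/mol or less is too close to call; above that, the lower reaction energy is the more negative or less positive one; the structures of reactants and products were optimised once, in the gas phase, and both media use them; only the medium changes; the reaction energies stay electronic and at B3LYP-D3(BJ)/def2-SVP.

The methoxycarbonyl member's reaction energy in the gas phase amounts to 19.2 kcal/mol, the (trimethylsilyl)methyl member's to 13.1 kcal/mol, so that the (trimethylsilyl)methyl member lies 6.1 kcal/mol lower.

In a conductor-like polarizable continuum model of acetonitrile, 19.3 kcal/mol is computed as the reaction energy of the methoxycarbonyl member, 11.8 kcal/mol as that of the (trimethylsilyl)methyl member, so that the (trimethylsilyl)methyl member lies 7.5 kcal/mol lower.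

Run the (trimethylsilyl)methyl member's reaction forwards and the methoxycarbonyl member's backwards, on paper: the energy of that exchange is the (trimethylsilyl)methyl member's reaction energy less the methoxycarbonyl member's.

Putting the conductor-like model of acetonitrile in place of the gas phase shifts the methoxycarbonyl member's reaction energy by +0.1 kcal/mol and the (trimethylsilyl)methyl member's by -1.3 kcal/mol; that takes the difference from -6.1 kcal/mol to -7.5 kcal/mol: a change of 1.4 kcal/mol.

Within the class (222 counted pairs from 205 reactions), the median sizes are 1.5 kcal/mol for the shift of a reaction energy and 0.6 kcal/mol for the change of a difference; in eight pairs out of ten the change stays at 1.3 kcal/mol or less; of 181 pairs with a lower member in the gas phase, that member is still the lower in the conductor-like model of acetonitrile in 173, the other one in none, and the call is too close in 8; that count includes this pair.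

Given a further pair from this class, carry the difference in the gas phase over unchanged; eight times out of ten the difference in the conductor-like model of acetonitrile lies within 1.3 kcal/mol of that; in 173 of the 181 ranked pairs the lower member stays the same; one reaction energy alone shifts by 1.5 kcal/mol in the median, at least double the 0.6 kcal/mol of a difference; the counts compare one setting with the other and give no verdict on the continuum model.

In this pair the difference changes by 1.4 kcal/mol, outside the rule's 1.3 kcal/mol; the (trimethylsilyl)methyl member stays the lower member, in the gas phase and in the conductor-like model of acetonitrile.

How often such an estimate holds was counted on some computed cases of the class; for further cases it may hold less often.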